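I begin with the forecaster's position. It could see the structures, the bonds that change, the level and the medium. It could see no number of the calculation.

Here is the step: `c1ccc([N+:4](=[CH2:2])[O-:8])cc1.C/[CH:5]=[CH:3]/C=O>>C[C@@H:5]1[O:8][N:4](c2ccccc2)[CH2:2][C@H:3]1C=O`.

The step drawn here, read from left to right, is a 1,3-dipolar cycloaddition of a nitrone to an alkene.

Partner A is `[CH2:2]=[N+:4]([O-:8])c1ccccc1`, which bears C2, N4 and O8, and partner B is `C/[CH:5]=[CH:3]/C=O`, which bears C3 and C5.

I read the drawing next. N4 carries a phenyl group, and it joins C2 and O8. C3 carries the formyl group. C5 carries the methyl group. C3 and C5 share the double bond of the alkene. Two bonds must form: C2-C3 and O8-C5. The product holds a ring of five atoms: C5, O8, N4, C2 and C3.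

Now I follow the forecaster, one step at a time. The forecaster reasoned that an electron-rich nitrone and an electron-poor alkene would pair through their frontier orbitals. That pairing should ease the climb. It thought the phenyl group on N4 would dampen the nucleophilicity of the dipole. That should push the barrier somewhat upward.

The two forming bonds were expected to be unequal. The forecaster judged that C2-C3 would be the tighter contact at the saddle point. It argued, mistakenly, that the main orbital interaction should drive that bond; that interaction chiefly pairs the nitrone's nucleophilic end, O8, with the alkene's electrophilic carbon, C5. The forecaster reasoned that the methyl group on C5 and weaker oxygen-carbon overlap would leave O8-C5 the longer one. The forecaster concluded that both bonds would still be long against their product lengths and that the saddle point would lie early on the path.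

I commit to those expectations and turn to the calculation. The computed saddle point has a single imaginary frequency of 339i cm-1. Along the path the bonds change in one stage.

How high is it? The setting, unless another is named: electronic energy, ωB97M-V/def2-TZVP//B3LYP-D3(BJ)/def2-SVP, the gas phase, with a barrier measured from the complex of the two partners. In the calculation, on the geometries optimised at B3LYP-D3(BJ)/def2-SVP, the saddle point's and those of the minima on both sides, the barrier in electronic energy above the complex of the two partners in the gas phase comes to 7.5 kcal/mol at B3LYP-D3(BJ)/def2-SVP, 9.6 kcal/mol at B3LYP-D3(BJ)/def2-TZVP, 9.6 kcal/mol at M06-2X/6-311+G(d,p), 5.4 kcal/mol at PBE0-D3(BJ)/def2-SVP and 10.0 kcal/mol at ωB97M-V/def2-TZVP. The blind forecast of 15.0 kcal/mol for the barrier in electronic energy above the complex of the two partners at ωB97M-V/def2-TZVP//B3LYP-D3(BJ)/def2-SVP in the gas phase proved 5.0 kcal/mol too high.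

Beyond the saddle point comes a -30.7 kcal/mol reaction energy in electronic energy between the minima at the two ends of the path at ωB97M-V/def2-TZVP//B3LYP-D3(BJ)/def2-SVP in the gas phase.

What does the climb cost each partner? The calculation spends 9.4 kcal/mol of electronic energy to distort partner A into its transition-state shape at B3LYP-D3(BJ)/def2-SVP in the gas phase. It spends 9.8 kcal/mol of electronic energy to distort partner B into its transition-state shape at B3LYP-D3(BJ)/def2-SVP in the gas phase. I set beside those costs an electronic interaction energy of -20.2 kcal/mol between the two distorted partners at the transition state at B3LYP-D3(BJ)/def2-SVP in the gas phase.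

Now the frontier orbitals, one partner at a time. Partner A offers the HOMO of partner A at -6.2 eV at B3LYP-D3(BJ)/def2-SVP and the LUMO of partner A at -1.6 eV at B3LYP-D3(BJ)/def2-SVP. Partner B offers the HOMO of partner B at -6.9 eV at B3LYP-D3(BJ)/def2-SVP and the LUMO of partner B at -1.8 eV at B3LYP-D3(BJ)/def2-SVP. The gap from the HOMO of partner B to the LUMO of partner A at B3LYP-D3(BJ)/def2-SVP, 5.4 eV, is larger than the gap from the HOMO of partner A to the LUMO of partner B at B3LYP-D3(BJ)/def2-SVP, 4.4 eV.

Next I measure the bond from C2 to C3. I find a C2-C3 distance of 2.29 Å at the transition state in the optimised structure. The forecast of 2.22 Å for C2-C3 proved 0.07 Å too short, which counts as a hit.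

The oxygen side shows an O8-C5 distance of 1.97 Å. The forecast of 2.42 Å for O8-C5 proved 0.45 Å too long. The guess that C2-C3 would be the tighter contact did not hold: O8-C5 is the shorter one.

For the closed ring, I note a C2-C3 distance of 1.55 Å at the product end of the path and an O8-C5 distance of 1.45 Å.

How far have the bonds come? The charges are IAO charges and the bond orders are of Wiberg's kind, in the IAO basis, at B3LYP-D3(BJ)/def2-SVP. At the saddle point I count a C2-C3 bond order of 0.31 at the transition state and an O8-C5 bond order of 0.41. The bonds already in place carry a C2-N4 bond order of 1.40, a C3-C5 bond order of 1.39 and an N4-O8 bond order of 1.17. Charge moves as well: partner A has given up 0.06 e of charge at the transition state, and partner B has taken up 0.06 e of charge at the transition state.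

Finally the progress of the forming pair. C2-C3 stands at 31% of its change in bond order at the transition state, and O8-C5 stands at 42% of its change in bond order. The two forming bonds have made 36% of their change in bond order on average. The blind forecast that the transition state would be early holds: the saddle point is early.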